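Student: When people quote "the barrier" for this step, which number do they mean?

Tutor: Start with the bonds. In `CC(=O)[C:7]#[N+:3][S-:9].CC[C:4](C1CC1)=[O:5]>>CC[C@@:4]1(C2CC2)[C:7](C(C)=O)=[N:3][S:9][O:5]1`, two bonds have to be made, C7-C4 and S9-O5, and neither exists in the starting molecules. Nothing drawn is cut outright. The carbonyl bond C4-O5 drops to a single bond, and the triple bond C7-N3 becomes a double bond. C7 carries the acetyl group, and C4 keeps its ethyl and cyclopropyl groups. The product holds a new five-membered ring of two carbons, nitrogen, sulfur and oxygen. The step drawn here, read from left to right, is a 1,3-dipolar cycloaddition of a nitrile sulfide to a carbonyl group. This way round is computed here as a rival to the other one; whether partners of these two kinds take it in an experiment is not said here.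

Between those two ends lies a saddle point, and your question comes down to three things. How high does it stand? From what zero is that height counted? What happens to the height when the same geometries go to other methods?

Energies are given in electronic energy at ωB97M-V/def2-TZVP//B3LYP-D3(BJ)/def2-SVP in the gas phase, unless something else is named, and a barrier is counted from the separated molecules. On that footing the step has a barrier of 19.7 kcal/mol in electronic energy above the separated molecules at ωB97M-V/def2-TZVP//B3LYP-D3(BJ)/def2-SVP in the gas phase.

That figure is one correct answer to your question. Yet the two partners also meet in a complex at the reactant end of the path, and that minimum is a starting point of its own. The same saddle point then carries a barrier of 26.8 kcal/mol in electronic energy above the complex of the two partners at ωB97M-V/def2-TZVP//B3LYP-D3(BJ)/def2-SVP in the gas phase.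

How far apart do the two zeros lie with the method that produced the geometries? Counted from the complex of the two partners the barrier in electronic energy at B3LYP-D3(BJ)/def2-SVP in the gas phase is 8.8 kcal/mol higher than counted from the separated molecules. Keep basis-set superposition in mind: with a double-zeta basis, partners that sit close use each other's basis functions, so the complex and the saddle point both come out a few kcal/mol too low relative to the separated molecules.

Now for the method itself: what do the others give for this same saddle point? With the saddle point and the minima on both sides kept as optimised at B3LYP-D3(BJ)/def2-SVP, the barrier in electronic energy above the separated molecules in the gas phase comes to 15.5 kcal/mol at B3LYP-D3(BJ)/def2-SVP, 18.8 kcal/mol at B3LYP-D3(BJ)/def2-TZVP, 14.4 kcal/mol at PBE0-D3(BJ)/def2-SVP, 17.1 kcal/mol at PBE0-D3(BJ)/def2-TZVP and 19.7 kcal/mol at ωB97M-V/def2-TZVP.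

Each of those values can also be read as a shift from the method of the geometries. Begin with the same functional and the other basis. Set against B3LYP-D3(BJ)/def2-SVP, B3LYP-D3(BJ)/def2-TZVP//B3LYP-D3(BJ)/def2-SVP raises the barrier, counted from the separated molecules, by 3.3 kcal/mol, both in electronic energy in the gas phase. Now take the other functional with the basis of the geometries. Set against B3LYP-D3(BJ)/def2-SVP, PBE0-D3(BJ)/def2-SVP//B3LYP-D3(BJ)/def2-SVP lowers the barrier, counted from the separated molecules, by 1.1 kcal/mol, both in electronic energy in the gas phase. Finally, give that functional the other basis. Set against B3LYP-D3(BJ)/def2-SVP, PBE0-D3(BJ)/def2-TZVP//B3LYP-D3(BJ)/def2-SVP raises the barrier, counted from the separated molecules, by 1.6 kcal/mol, both in electronic energy in the gas phase.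

Where does the step lead, once the ring is closed? The path shows a -6.7 kcal/mol reaction energy in electronic energy between the minima at the two ends of the path at B3LYP-D3(BJ)/def2-SVP in the gas phase. The step has a -20.2 kcal/mol reaction energy in electronic energy between the minima at the two ends of the path at ωB97M-V/def2-TZVP//B3LYP-D3(BJ)/def2-SVP in the gas phase.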